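`C[C:9](=O)[NH:6][CH2:8][C:4](N)=O`

This case turns on a ring of four atoms, C4, C8, N6 and C9, which holds every bond change of the step: `C[C:9](=O)[NH:6][CH2:8][C:4](N)=O>>[NH:6]=[CH2:8].C[C:9](=O)[C:4](N)=O`. In the reactant `C[C:9](=O)[NH:6][CH2:8][C:4](N)=O`, N6 carries an acetyl group through its carbonyl carbon C9, and it is joined through the methylene carbon C8 to C4, the carbonyl carbon of the primary amide. The chain from C9 to C4 therefore runs through N6 and C8, and the two carbonyl carbons share no bond as drawn. Comparing the two sides of the equation, C4-C9 forms, C8-C4 and N6-C9 break, and C8-N6 rises to a double bond. Two molecules leave the ring: `[CH2:8]=[NH:6]`, which holds N6 and C8, and `C[C:9](=O)[C:4](N)=O`, in which C9 and C4 are directly bonded. Each carbonyl oxygen stays on its carbon, the methyl group stays on C9 and the amino group stays on C4. No atom outside the ring changes its partners in the drawn structures.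

Three matters are open. Where along the path does the transition state lie? Do the bonds that form and break change together or one after the other? And how high does the path climb?

For the discussion of these matters, by bond order is meant the Wiberg bond order in the IAO basis. Energies are given in electronic energy at B3LYP-D3(BJ)/def2-SVP in the gas phase, unless something else is named, and a barrier is counted from the minimum at the reactant end of the path. Over its whole length, the path runs in one stage.

The distances to look at in the ring are those of C4-C9, C8-C4 and N6-C9, each with its bond order. At 25% of the stretch of the path in which the bonds change the electronic energy at B3LYP-D3(BJ)/def2-SVP in the gas phase is 57.3 kcal/mol above the minimum at the reactant end of the path, with C4-C9 at 2.35 Å (bond order 0.04), C8-C4 at 1.92 Å (0.76), N6-C9 at 1.44 Å (1.00).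

The attention now moves to the saddle point and its place on the path. The transition state comes at 53% of the stretch of the path in which the bonds change. Judged by how far the bond changes have come, the transition state is central.

The next matter is how the bonds of the ring stand relative to one another. At the transition state, C8-C4 is further along than N6-C9. For the three bonds that form or break, C4-C9 reaches half of its change at 54% of the stretch of the path in which the bonds change; C8-C4 reaches half of its change at 44% of that stretch; N6-C9 reaches half of its change at 58% of that stretch.

The height of the climb remains to be given. The step carries a barrier of 96.1 kcal/mol in electronic energy above the minimum at the reactant end of the path at B3LYP-D3(BJ)/def2-SVP in the gas phase. Beside it stands a barrier of 97.8 kcal/mol in electronic energy above the minimum at the reactant end of the path at ωB97M-V/def2-TZVP//B3LYP-D3(BJ)/def2-SVP in the gas phase.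

The three changing bonds are next to be looked at in the saddle point, where at 53% of the stretch of the path in which the bonds change the electronic energy at B3LYP-D3(BJ)/def2-SVP in the gas phase is 96.1 kcal/mol above the minimum at the reactant end of the path, with C4-C9 at 1.98 Å (bond order 0.43), C8-C4 at 2.26 Å (0.23), N6-C9 at 1.60 Å (0.71). The point at 53% of that stretch is not the path's end: its energy stands 58.3 kcal/mol above the minimum at the product end of the path. The calculation gives a 37.8 kcal/mol reaction energy in electronic energy between the minima at the two ends of the path at B3LYP-D3(BJ)/def2-SVP in the gas phase.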